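On the left of `C[N+:7](C)([O-:5])[CH2:8]/[CH:9]=[CH:6]/C1CCC1>>C[N:7](C)[O:5][C@@H:6](C1CCC1)[CH:9]=[CH2:8]`, two methyl groups and an oxide oxygen sit on the reacting nitrogen, and a cyclobutyl group sits on the far alkene carbon. As drawn, from left to right, this step is a [2,3]-Meisenheimer rearrangement of an allylic amine oxide. In the reactant, N7 carries the formal positive charge and O5 the formal negative one, and the methylene carbon C8 links N7 to C9. C9 is double-bonded to C6, and each of these two alkene carbons holds one hydrogen. As drawn, C6-O5 forms and C8-N7 breaks. C9-C8 rises to a double bond, and C6-C9 drops to a single bond. The product has no formal charges: O5 links the dimethylamino nitrogen N7 to C6, and C9 and C8 make up a terminal vinyl group on C6. C6, an alkene carbon in the reactant, is a stereocentre in the product, drawn as one enantiomer, with hydrogen, O5, C9 and the cyclobutyl group as its four substituents. The structures are the gas-phase ones throughout, and a solvent model is laid on them in single-point calculations; a barrier is counted from the reactant at its lowest located minimum; one level serves throughout, B3LYP-D3(BJ)/def2-SVP, and the energies are electronic. This step's barrier is 9.7 kcal/mol in the gas phase and 13.4 kcal/mol in a conductor-like polarizable continuum model of toluene: a change of +3.7 kcal/mol. With 45 steps of this class counted, the shifts centre on a median of +2.4 kcal/mol, with eight of ten inside +1.0 kcal/mol to +3.2 kcal/mol; this step belongs to those counted and lies above that span. Turning to a further step of this class, add 2.4 kcal/mol to its barrier in the gas phase to estimate the one in the conductor-like model of toluene, plus or minus 1.4 kcal/mol, the span's greatest distance from the median; the margin tells how well the one medium's barrier can stand in for the other's, nothing on the continuum model's accuracy; the margin of this class is larger than half of its median shift (1.4 kcal/mol against 2.4 kcal/mol): in eight of ten counted steps the barrier shifts the same way, by +1.0 kcal/mol at one end and +3.2 kcal/mol at the other. Worked through for this step, 9.7 kcal/mol plus 2.4 kcal/mol equals 12.1 kcal/mol; the barrier computed in the conductor-like model of toluene is 13.4 kcal/mol; the two lie 1.3 kcal/mol apart, inside the margin; had nothing been added, 3.7 kcal/mol would lie between the two; a step past the span's end nearer the median may still be inside the margin, which goes by the longer side. On the same geometries the more reliable ωB97M-V/def2-TZVP gives this step a gas-phase barrier of 21.0 kcal/mol.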